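Two bonds have to break in `O=[C:11]1[O:10][C@H:3]2[CH:6]=[CH:5][C@:9]1(Cl)[CH:1]=[C:8]2c1ccc(C(F)(F)F)cc1>>O=[C:11]=[O:10].FC(F)(F)c1ccc(-[c:8]2[cH:3][cH:6][cH:5][c:9](Cl)[cH:1]2)cc1`, C9-C11 and C3-O10, and the drawing shows no bond forming between atoms that were previously unjoined. The reactant is a lactone built on a carbon ring that runs C3, C6, C5, C9, C1, C8 and back to C3, with double bonds at C5-C6 and C1-C8. The ester link spans this ring: C3 carries O10, O10 is bonded to the carbonyl carbon C11, and C11 is bonded to C9. C3 is a saturated carbon bearing one hydrogen, and its ring neighbours are C6 and C8. C9 is a saturated carbon bearing a chlorine atom and no hydrogen, and its ring neighbours are C5 and C1. C8 carries a phenyl ring, which has a trifluoromethyl group para to the link. C1 lies between C8 and C9 and bears one hydrogen. The departing atoms C11 and O10 leave with the carbonyl oxygen as carbon dioxide, in which O10-C11 rises to a double bond. What is new in the other product is a benzene ring, in which C3 keeps its hydrogen and C9 its chlorine as ring carbons.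

This reaction's class has a card (a summary in numbers, counted over reactions of one class), which rests on 30 reactions of our own computing; each is, as drawn, a retro-Diels-Alder loss of carbon dioxide from the bicyclic adduct of a 2-pyrone and an alkyne; without exception they start from the adduct of a 2-pyrone with one group at position 3, and a terminal alkyne; in all they have 16 to 22 non-hydrogen atoms. All energies here are electronic, at ωB97M-V/def2-TZVP//B3LYP-D3(BJ)/def2-SVP in the gas phase, and a barrier is measured from the minimum at the reactant end of the path. The card's barriers: median 18.9 kcal/mol; eight in ten from 17.3 kcal/mol to 20.0 kcal/mol. Estimating each member by the median of all the others gives a mean absolute error of 0.7 kcal/mol, and 97% of the members come out within two kcal/mol. Made without this reaction, the estimate is 18.8 kcal/mol. The calculation on this reaction itself puts the barrier at 19.1 kcal/mol. Against the card's middle eight tenths this barrier lies inside the span. The estimate missed by 0.3 kcal/mol, too low; that is smaller than the card's mean error of 0.7 kcal/mol. At the saddle point, C9-C11: between 1.76 Å and 1.84 Å in eight of ten of the card's reactions, 1.79 Å by the card's estimate, 1.84 Å in the calculation; C3-O10: between 1.86 Å and 1.92 Å in eight of ten of the card's reactions, 1.90 Å by the card's estimate, 1.86 Å in the calculation.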